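What could the forecaster see, and what could it not? It saw the structures, the bonds that change, the level and the medium. It saw no number from the calculation: no energy, no length, no bond order. The step as drawn is `COC(=O)[N-:3]/[N+:8](C)=[N:6]/C.N#C[C:2](C#N)=[CH2:5]>>COC(=O)[N:3]1[N:8](C)[N:6](C)[CH2:5][C:2]1(C#N)C#N`.

The step drawn here, read from left to right, is a 1,3-dipolar cycloaddition of an azimine to an alkene.

Partner A is `C/[N:6]=[N+:8](\C)[N-:3]C(=O)OC`, which bears N3, N6 and N8, and partner B is `[CH2:5]=[C:2](C#N)C#N`, which bears C2 and C5.

What can be read off the drawing alone? N3 carries the ester group and a negative formal charge. N8 stands between N3 and N6, and it carries a methyl group and a positive formal charge. N6 carries a methyl group and is joined to N8 by a double bond. In the other molecule, C2 bears two cyano groups, and C5 is a methylene end joined to C2 by a double bond. Two bonds form, N6-C5 and N3-C2. In the drawing, N6-N8 drops to a single bond and C5-C2 drops to a single bond. The product is a five-membered ring with three adjacent nitrogens. The drawing settles which atoms end up joined, and it is silent on the height of the path and on the length of each new bond at the saddle point.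

For those questions the forecaster had only its reasoning. The forecaster reasoned that partner A would be strongly nucleophilic and partner B strongly electrophilic. It expected the filled orbital of partner A to meet the empty orbital of partner B across a small gap. It concluded that the barrier should be low. The forecaster reasoned that the two cyano groups would pull density toward C2 and leave C5 as the electrophilic site. It expected N6-C5 to be the shorter forming bond at the transition state, with N3-C2 appreciably longer. It also expected an early transition state.

How high is the barrier, then? The level is ωB97M-V/def2-TZVP//B3LYP-D3(BJ)/def2-SVP in the gas phase and the energies are given in electronic energy, unless something else is named; a barrier is counted from the separated molecules. The calculation gives a 2.5 kcal/mol barrier in electronic energy above the separated molecules at ωB97M-V/def2-TZVP//B3LYP-D3(BJ)/def2-SVP in the gas phase. The blind forecast of 7.0 kcal/mol for the barrier in electronic energy above the separated molecules at ωB97M-V/def2-TZVP//B3LYP-D3(BJ)/def2-SVP in the gas phase was 4.5 kcal/mol too high.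

What does each partner pay to reach its shape at the saddle point? The electronic distortion energy of partner A at B3LYP-D3(BJ)/def2-SVP in the gas phase, 6.6 kcal/mol, is smaller than that of partner B, 9.7 kcal/mol. Against these costs stands an electronic interaction energy of -21.3 kcal/mol between the two distorted partners at the transition state at B3LYP-D3(BJ)/def2-SVP in the gas phase. How do the two sides of the step compare? The step comes with a -41.2 kcal/mol reaction energy in electronic energy between the separate, relaxed molecules of the two sides at ωB97M-V/def2-TZVP//B3LYP-D3(BJ)/def2-SVP in the gas phase. How many stages does the path need? The path runs in one stage.

Now the forming bonds themselves: how long are they at the saddle point? The optimised structure has an N6-C5 distance of 1.88 Å at the transition state. The forecast of 2.05 Å for N6-C5 was 0.17 Å too long. The other forming bond comes with an N3-C2 distance of 2.47 Å. The forecast of 2.55 Å for N3-C2 was 0.08 Å too long, which counts as a hit. Those distances need a yardstick. The product has an N6-C5 distance of 1.45 Å at the product end of the path and an N3-C2 distance of 1.47 Å.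

A distance is one measure, and bonding needs a measure of its own. Bond orders are Wiberg bond orders in the IAO basis and charges are IAO charges, at B3LYP-D3(BJ)/def2-SVP. The forming bonds show N6-C5 with a bond order of 0.52 at the transition state and N3-C2 with a bond order of 0.15. What of the two bonds that drop to single bonds in the drawing? The same point has N6-N8 with a bond order of 1.28 and C5-C2 with a bond order of 1.35.

Has charge moved between the partners by then? Partner A has given up 0.21 e of charge at the transition state, and partner B has taken up 0.21 e of charge at the transition state.

Which forming bond moves ahead along the path? Along the path N3-C2 lags behind N6-C5. How far has each come, as a share of its whole change? N6-C5 stands at 51% of its change in bond order at the transition state, and N3-C2 stands at 14% of its change in bond order. On average the two forming bonds stand at 33% of their change in bond order. The blind forecast that the transition state would be early holds: this is an early transition state.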